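Groups on and next to the reacting atoms, straight from the drawing: `O=[C:3]=[CH2:5].C[Si](C)(C)C=[C:8]=[O:1]>>C[Si](C)(C)/C=[C:8]1/[CH2:5][C:3](=O)[O:1]1`. As drawn, from left to right, this step is a [2+2] cycloaddition of two ketenes to a 4-alkylidene beta-lactone (the diketene type).

The left-hand molecule, `[CH2:5]=[C:3]=O`, is the unsubstituted ketene. C3 is its central carbon, double-bonded to an unlabelled oxygen on one side and to C5 on the other, and C5 is a methylene end with two hydrogens and no other group on it. The right-hand molecule, `C[Si](C)(C)C=[C:8]=[O:1]`, is a ketene too, with a trimethylsilyl group on the carbon next to C8. That carbon also bears one hydrogen and is double-bonded to C8, and C8 is double-bonded to O1 on its other side. The silicon stands two bonds from C8, while C3 and C5 have only hydrogens and the unlabelled oxygen around them. Neither molecule has a ring or a formal charge as drawn.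

Each ketene has two double bonds at its central carbon, and one of the two changes. In the unsubstituted ketene that is C5-C3; the double bond from C3 to the unlabelled oxygen stays as drawn. In the silyl ketene it is C8-O1; the double bond from C8 to the silyl-bearing carbon stays as drawn. C5-C8 forms, joining the methylene end to the central carbon of the silyl ketene. C3-O1 forms, joining the central carbon of the unsubstituted ketene to the oxygen of the silyl ketene. C5-C3 drops to a single bond, and so does C8-O1. No bond breaks as drawn.

The product has a new four-membered ring of three carbons and one oxygen. C3 now bears the carbonyl oxygen, O1 and C5, and C8 bears O1, C5 and a double bond out of the ring to the silyl-bearing carbon.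

B3LYP-D3(BJ)/def2-SVP for energies, geometries and harmonic frequencies alike, ideal gases at 298.15 K and 1 atm each; in this class two molecules meet at the saddle point, and barriers count from the separated molecules. Added here are the changes in zero-point energy and thermal enthalpy and the entropy term, which is minus the temperature times the change in entropy. A correction of +13.4 kcal/mol leads from 25.6 kcal/mol in electronic energy to 39.0 kcal/mol in free energy. The entropy term alone comes to +12.2 kcal/mol: at the saddle point two molecules move as one unit, and free motion has turned into vibration. 272 reactions counted for the class: a median correction of +14.0 kcal/mol, four in five between +13.1 kcal/mol and +14.9 kcal/mol; here it lies inside that range. Adding 14.0 kcal/mol to the electronic barrier of each of these reactions gave the one in free energy to within 0.9 kcal/mol in at least four cases in five: the margin to keep. This reaction's own sum, 39.6 kcal/mol, misses the computed 39.0 kcal/mol by 0.6 kcal/mol: inside the margin.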